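Bonds to make and break, by atom label, straight from the drawing: `F/[CH:7]=[CH:9]/[CH:8]=[CH2:6].N#C[C:1]#[C:2]C#N>>N#C[C:1]1=[C:2](C#N)[C@@H:7](F)[CH:9]=[CH:8][CH2:6]1`. The step drawn here, read from left to right, is a Diels-Alder reaction with an alkyne as the dienophile.

Left side, two molecules. The diene is a fluorobutadiene, a four-carbon chain read C7, C9, C8, C6: fluorine stands on the end carbon C7, and C6 is a methylene end. The fluorine and the rest of the chain are drawn trans across the fluorine-bearing double bond. The alkyne is dicyanoacetylene, with C1 and C2 as its triple-bonded carbons, each carrying a cyano group. Right side, one molecule: a six-membered ring, a cyclohexadiene, running C1, C2, C7, C9, C8, C6 and closing back on C1.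

Two bonds form, C6-C1 and C7-C2. Among the drawn connections, none is cut outright; what is lost is multiple-bond character. C6-C8 drops to a single bond, and so does C9-C7. C8-C9 rises to a double bond, and C1-C2 goes from a triple bond to a double bond. C7 is a stereocentre in the product, drawn as one enantiomer, and it keeps its fluorine and gains C2 as a neighbour, which places the fluorine-bearing carbon next to a cyano-bearing carbon. C1 and C2 carry the same group, so pairing C7 with either alkyne carbon gives the same connectivity. C6 ends up as a ring methylene.

The level is B3LYP-D3(BJ)/def2-SVP in the gas phase, for geometries and harmonic frequencies too; in this class two molecules become one; both reaction energies are taken between the separate, relaxed molecules of the two sides, the reactant side's energy being taken off the product side's; 298.15 K, every species an ideal gas at 1 atm. The correction of this step is +16.0 kcal/mol: its reaction energy is -63.8 kcal/mol in electronic energy and -47.8 kcal/mol in free energy. Two molecules end as one, so free motion has turned into vibration: the entropy term alone comes to +13.0 kcal/mol; zero-point energy and thermal enthalpy make up the other +3.0 kcal/mol of the correction. Class aside, over 22,021 computed steps in which two molecules become one, none larger than 28 non-hydrogen atoms, the correction has a median of +18.1 kcal/mol, and four in five lie between +16.1 kcal/mol and +19.7 kcal/mol; without a class to go by, the estimate is the electronic reaction energy plus 18.1 kcal/mol, give or take 2.0 kcal/mol. That margin comes from the classes counted, most of them cycloadditions, and does not hold for every class: many steps that join two molecules add only about 15 kcal/mol. In this class by itself 121 steps are counted: a median correction of +16.6 kcal/mol, with four in five from +15.6 kcal/mol to +19.0 kcal/mol; this step's own correction lies inside that range. For a further step of the class: add 16.6 kcal/mol to its electronic reaction energy to obtain the one in free energy; margin 2.4 kcal/mol, that range's farthest reach from its median; the two margins come from how far the corrections scatter; the error of the level itself is in neither. Here the rule by the count of molecules yields -45.7 kcal/mol and the calculation -47.8 kcal/mol: a gap of 2.1 kcal/mol, outside that rule's margin of 2.0 kcal/mol. With the class known, -63.8 kcal/mol plus 16.6 kcal/mol comes to -47.2 kcal/mol, which leaves 0.6 kcal/mol to the computed -47.8 kcal/mol, inside the class's margin of 2.4 kcal/mol; of the two the class's rule lands nearer.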